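Here is the question for today: when `C[S:6][OH:8]` meets `[CH:9]#[C:2]OCC`, which carbon of the triple bond takes the sulfur?

Look at the two molecules. In the triple bond, C2 carries the ethoxy group and C9 carries a hydrogen. On the other partner, S6 holds a methyl group and O8, and O8 holds H8. Sulfur can go to either carbon, and that gives you a fork.

One branch puts sulfur on C9: `CCO[C:2]#[CH:9].C[S:6][OH:8]>>CCO/[CH:2]=[CH:9]/[S@:6](C)=[O:8]`. Here C9-S6 forms, C2-H8 forms and O8-H8 breaks, and you arrive at `CCO/C=C/[S@](C)=O`. Each of the two carbons ends with one hydrogen.

The other branch puts sulfur on C2: `CCO[C:2]#[CH:9].C[S:6][OH:8]>>CCO[C:2](=[CH2:9])[S@@:6](C)=[O:8]`. Now C2-S6 forms, C9-H8 forms and O8-H8 breaks, and the product is `[CH2:9]=[C:2](OCC)[S@@:6](C)=[O:8]`. This time C9 ends with two hydrogens, while C2 holds the ethoxy group and the sulfur.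

Count what the two branches share. Each is one reaction step in which two bonds form and one breaks. The hydrogen from O8 lands on whichever carbon the sulfur did not take. The sulfur starts with two neighbours and ends with three, S6-O8 goes from a single to a double bond, and C2-C9, drawn triple at the start, is drawn double in both products.

So what is open? How high is each barrier? What do the two transition states look like, bond by bond? Take the terms for that second question now: charges are IAO charges and bond orders are Wiberg bond orders in the IAO basis, at B3LYP-D3(BJ)/def2-SVP.

Where on each path does the saddle point lie? The transition state is early in both paths.

And the heights? For every energy from here on, what follows is electronic energy at ωB97M-V/def2-TZVP on geometries from B3LYP-D3(BJ)/def2-SVP in the gas phase, with each barrier counted from the separated molecules, wherever nothing else is named. Put the two barriers side by side, and from the sulfur at less substituted carbon path to the sulfur at more substituted carbon path the barrier in electronic energy above the separated molecules at ωB97M-V/def2-TZVP//B3LYP-D3(BJ)/def2-SVP in the gas phase goes down by 7.6 kcal/mol, from 15.6 kcal/mol to 8.0 kcal/mol. The sulfur at more substituted carbon path is favoured over the sulfur at less substituted carbon path, of the paths computed.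

What sets the two saddle points apart? Begin with how evenly the bonds move. The synchronicity at the transition state of the sulfur at more substituted carbon path, 0.79, is smaller than that at the transition state of the sulfur at less substituted carbon path, 0.87.

Now go through the bonds one branch at a time. For the hydrogen in transit, at the transition state of the sulfur at less substituted carbon path, C2-H8 and O8-H8 are about equally far along. Turn to the other saddle point and its new bond to sulfur: at the transition state of the sulfur at more substituted carbon path, C2-S6 is further along than C9-H8, and C2-S6 is further along than O8-H8 at the transition state of the sulfur at more substituted carbon path. As for the two bonds to H8, O8-H8 and C9-H8 are about equally far along at the transition state of the sulfur at more substituted carbon path.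

Some quantities pair up across the branches: the two paths are about the same in the mean share of their change in bond order that the three forming and breaking bonds have made, the charge on S6, the charge on O8 and the charge on H8, all at the transition state.

Where does the charge lie on the two carbons? With sulfur going to C9, the calculation shows a charge of 0.01 e on C2 at the transition state of the sulfur at less substituted carbon path and a charge of -0.32 e on C9. With sulfur going to C2, the optimised structure has a charge of 0.13 e on C2 at the transition state of the sulfur at more substituted carbon path and a charge of -0.47 e on C9.

And the two products, measured against the starting molecules? In the calculation, the reaction energy in electronic energy between the separate, relaxed molecules of the two sides at ωB97M-V/def2-TZVP//B3LYP-D3(BJ)/def2-SVP in the gas phase on the sulfur at less substituted carbon path, -41.2 kcal/mol, and that on the sulfur at more substituted carbon path, -40.9 kcal/mol, are about the same.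

One closing comparison sits beside the barriers you have already seen: the barrier in electronic energy above the separated molecules at B3LYP-D3(BJ)/def2-SVP in the gas phase on the sulfur at more substituted carbon path, 3.7 kcal/mol, is lower than that on the sulfur at less substituted carbon path, 9.6 kcal/mol.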